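How high is the barrier of the step `C/[CH:4]=[CH:3]/[CH-:7][N+:1]#[C:6]c1ccncc1>>C[C@H:4]1[CH:3]=[CH:7][N:1]=[C:6]1c1ccncc1`, and to which kind of energy does each quoted value belong?

C6-C4 has to form, and it is the one new bond drawn; no bond is drawn as breaking. This bond joins the carbon that carries the pyridine ring to the carbon that carries the methyl group. The other drawn changes are changes of bond order. C3-C4 drops to a single bond. C7-C3 rises to a double bond. C6-N1 goes from a triple bond as drawn to a double bond. In the reactant, C7 carries the formal negative charge and N1 the formal positive charge; the product carries neither. The product holds a five-membered ring of one nitrogen and four carbons. The step drawn here, read from left to right, is a 1,5-electrocyclisation of a C-vinyl nitrile ylide.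

Two questions are open. How high does the saddle point stand above the reactant? And how does that height shift from one kind of energy to the next?

To put a height on it, one convention comes first: here the level is ωB97M-V/def2-TZVP//B3LYP-D3(BJ)/def2-SVP in the gas phase, energies are told in electronic energy and a barrier is measured from the reactant at its lowest located minimum, save where something else is named. On the way to the ring, the step has to pass a 9.1 kcal/mol barrier in electronic energy above the reactant at its lowest located minimum at ωB97M-V/def2-TZVP//B3LYP-D3(BJ)/def2-SVP in the gas phase.

Zero-point energy is the next kind to consider, and the step shows a 9.0 kcal/mol barrier in electronic energy with zero-point energy above the reactant at its lowest located minimum at ωB97M-V/def2-TZVP//B3LYP-D3(BJ)/def2-SVP in the gas phase. Going from electronic energy to electronic energy with zero-point energy at B3LYP-D3(BJ)/def2-SVP in the gas phase moves the barrier, counted from the reactant at its lowest located minimum, by 0.1 kcal/mol: the two values count as about the same.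

Enthalpy comes next, where the step has an 8.2 kcal/mol barrier in enthalpy above the reactant at its lowest located minimum at ωB97M-V/def2-TZVP//B3LYP-D3(BJ)/def2-SVP in the gas phase. Going from electronic energy to enthalpy at B3LYP-D3(BJ)/def2-SVP in the gas phase moves the barrier, counted from the reactant at its lowest located minimum, by 0.9 kcal/mol: the two values count as about the same.

The harmonic treatment of free energy yields an 11.3 kcal/mol barrier in free energy (harmonic, 1 atm) above the reactant at its lowest located minimum at ωB97M-V/def2-TZVP//B3LYP-D3(BJ)/def2-SVP in the gas phase. Going from electronic energy to free energy (harmonic, 1 atm) at B3LYP-D3(BJ)/def2-SVP in the gas phase raises the barrier, counted from the reactant at its lowest located minimum, by 2.2 kcal/mol.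

The treatment of low modes after Grimme gives each vibration an entropy between that of a harmonic oscillator and that of a free rotor, closer to the rotor the softer the vibration, while zero-point energy and enthalpy stay harmonic. With that treatment the step has a 10.4 kcal/mol barrier in free energy (low modes after Grimme, 1 atm) above the reactant at its lowest located minimum at ωB97M-V/def2-TZVP//B3LYP-D3(BJ)/def2-SVP in the gas phase. Going from electronic energy to free energy (low modes after Grimme, 1 atm) at B3LYP-D3(BJ)/def2-SVP in the gas phase raises the barrier, counted from the reactant at its lowest located minimum, by 1.3 kcal/mol.

The remaining choice is the standard state. The harmonic treatment now yields an 11.3 kcal/mol barrier in free energy (harmonic, 1 M) above the reactant at its lowest located minimum at ωB97M-V/def2-TZVP//B3LYP-D3(BJ)/def2-SVP in the gas phase. The treatment after Grimme yields a 10.4 kcal/mol barrier in free energy (low modes after Grimme, 1 M) above the reactant at its lowest located minimum at ωB97M-V/def2-TZVP//B3LYP-D3(BJ)/def2-SVP in the gas phase.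

Where does the step lead? It ends at the ring drawn on the right of the reaction. The step has a reaction energy that comes to -49.9 kcal/mol in electronic energy between the minima at the two ends of the path at ωB97M-V/def2-TZVP//B3LYP-D3(BJ)/def2-SVP in the gas phase. The same path shows a reaction energy that comes to -40.3 kcal/mol in electronic energy between the minima at the two ends of the path at B3LYP-D3(BJ)/def2-SVP in the gas phase.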